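Trust nothing here that the drawing or the calculation does not show. The reaction as drawn is `O[CH2:2][CH2:7][CH:8]=[O:3].N[CH:1]=O>>N[C:1](=O)[CH2:7][CH:8]([OH:3])[CH2:2]O`. Start with what sits on the reacting atoms. In the aldehyde `[O:3]=[CH:8][CH2:7][CH2:2]O`, C8 is the carbonyl carbon, double-bonded to O3 and joined to the methylene carbon C7. C7 carries C2, a second methylene carbon, and C2 bears the hydroxyl group. In `N[CH:1]=O`, C1 bears an amino group, a carbonyl oxygen and the hydrogen H1. The product `N[C:1](=O)[CH2:7][CH:8]([OH:3])[CH2:2]O` has another skeleton: C7 is bonded to C1, C2 is bonded to C8, and the former H1 is bonded to O3, now a hydroxyl oxygen on C8.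

Compare the two sides, bond by bond. C7-C1, O3-H1 and C8-C2 form. C1-H1 and C2-C7 break. C8-O3 drops to a single bond. Followed round, these six bonds link C7, C2, C8, O3, H1 and C1, and at the transition state the reacting atoms form a ring of six atoms. So C2 leaves C7 for C8, and H1 leaves C1 for O3.

Claims about energies and bonds need their terms. What follows is electronic energy at B3LYP-D3(BJ)/def2-SVP in the gas phase wherever nothing else is named, with each barrier counted from the complex of the two partners. Further, the bond orders are of Wiberg's kind, in the IAO basis.

Begin with C2, the atom that changes partners: what do C2-C7 and C8-C2 show at a point on the path? At 26% of the stretch of the path in which the bonds change the electronic energy at B3LYP-D3(BJ)/def2-SVP in the gas phase is 57.0 kcal/mol above the complex of the two partners, with C7-C1 at 2.81 Å (bond order 0.01), O3-H1 at 1.89 Å (0.03), C8-C2 at 2.10 Å (0.18), C1-H1 at 1.11 Å (0.86), C2-C7 at 2.03 Å (0.61).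

How high is the barrier to moving C2 from C7 to C8? The calculation gives a barrier of 94.1 kcal/mol in electronic energy above the complex of the two partners at B3LYP-D3(BJ)/def2-SVP in the gas phase. Beside it stands a barrier of 96.4 kcal/mol in electronic energy above the complex of the two partners at ωB97M-V/def2-TZVP//B3LYP-D3(BJ)/def2-SVP in the gas phase.

And where, on the way of C2 from C7 to C8, does the transition state lie? The transition state comes at 68% of the stretch of the path in which the bonds change. Now look at H1, between C1 and O3, and at C2 again: at 68% of the stretch of the path in which the bonds change the electronic energy at B3LYP-D3(BJ)/def2-SVP in the gas phase is 94.1 kcal/mol above the complex of the two partners, with C7-C1 at 2.34 Å (bond order 0.22), O3-H1 at 1.47 Å (0.24), C8-C2 at 1.70 Å (0.70), C1-H1 at 1.23 Å (0.63), C2-C7 at 2.33 Å (0.17). At 68% of that stretch the path is not yet at its end: the energy there lies 102.9 kcal/mol above the minimum at the product end of the path. The whole path has a -8.8 kcal/mol reaction energy in electronic energy between the minima at the two ends of the path at B3LYP-D3(BJ)/def2-SVP in the gas phase.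

How far have the bond changes come at the transition state? Judged by how far the bond changes have come at the transition state, 47% on average (under 40% early, over 60% late), the transition state is central; the per cent of the stretch says where it lies on the way, which is another measure.

What about C7, the atom shared by C2-C7 and C7-C1: do these two change together or one after the other? Along the path C7-C1 lags behind C2-C7. At C8 and O3, does C8-C2 wait for O3-H1, or the reverse? Along the path C8-C2 changes before O3-H1. And H1 itself: do O3-H1 and C1-H1 change together or one after the other? Along the path O3-H1 and C1-H1 change together. The path runs in one stage.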